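The forecaster saw two drawn molecules, the bonds that change and the level of the calculation. It saw no energy, no length and no bond order.

What do the structures say? Partner A is `C[CH2:4][O:1][CH3:8]`, which bears O1, C4, H8 and C8, and partner B is `C=C[N:3]=[CH2:6]`, which bears N3 and C6. The whole step is `C[CH2:4][O:1][CH3:8].C=C[N:3]=[CH2:6]>>[O:1]=[CH2:8].C=C[N:3]([CH3:6])[CH2:4]C`. The ethyl carbon C4 leaves O1 and goes to N3; the hydrogen H8 leaves C8 and goes to C6. Two bonds form and two break. The reacting atoms C4, O1, C8, H8, C6 and N3 make a ring of six atoms at the transition state. The products are `C=O` and `C=CN(C)CC`.

How high would the barrier be? The forecaster reasoned that a saturated carbon migrates poorly through a cyclic array of this kind. It reasoned that such a carbon could not offer the round overlap of a hydrogen. The vinyl group on the nitrogen was mistakenly thought to spread out the lone pair (this imine's lone pair lies in the plane, outside the π system), so the forecaster expected a weakened nucleophile. The forecaster thought that the ethyl group and the oxygen lone pairs would help somewhat. Its guessed barrier was that of a hard neutral group transfer.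

Where on the path would the saddle point lie? The forecaster expected some release of energy from the new carbonyl group, and it reasoned that this would keep the transition state from being late. It guessed a central one. The forming bond to nitrogen should then still be long, and the forecaster pictured the hydrogen roughly midway between its two carbons, with its old bond stretched accordingly.

Now the energies, with their convention stated once: what follows is electronic energy at ωB97M-V/def2-TZVP on geometries from B3LYP-D3(BJ)/def2-SVP in the gas phase wherever nothing else is named, with each barrier counted from the complex of the two partners. For the climb out of the complex the calculation gives an 83.7 kcal/mol barrier in electronic energy above the complex of the two partners at ωB97M-V/def2-TZVP//B3LYP-D3(BJ)/def2-SVP in the gas phase. The blind forecast of 48.0 kcal/mol for the barrier in electronic energy above the complex of the two partners at ωB97M-V/def2-TZVP//B3LYP-D3(BJ)/def2-SVP in the gas phase was 35.7 kcal/mol too low.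

Next the geometry at the saddle point. The alkyl transfer comes with a C4-N3 distance of 2.03 Å at the transition state, against a C4-N3 distance of 1.47 Å at the product end of the path. For this distance, the blind forecast of 2.15 Å for C4-N3 at the transition state was 0.12 Å too long, which counts as a hit.

The hydrogen is the other question. The optimised structure has a C8-H8 distance of 1.14 Å, set beside a C8-H8 distance of 1.11 Å at the reactant end of the path, and the new contact shows a C6-H8 distance of 2.22 Å at the transition state. The forecast of 1.35 Å for C8-H8 was 0.21 Å too long.

How far have the bonds come? One definition is needed here: bond orders are Wiberg bond orders in the IAO basis and charges are IAO charges, at B3LYP-D3(BJ)/def2-SVP. On the carbon side, C4-O1 stands at 61% of its change in bond order at the transition state and C4-N3 stands at 43% of its change in bond order. On the hydrogen side, C8-H8 stands at 7% of its change in bond order and C6-H8 stands at 5% of its change in bond order. As for the sequence, along the path C4-O1 changes before C8-H8, and the path runs in two stages through a single transition state, with no minimum between them. Over all of them, the four forming and breaking bonds have made 29% of their change in bond order on average at the transition state. On the position of the saddle point, the blind forecast that the transition state would be central does not hold: this is an early transition state.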